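Let us start with what is drawn on the board. The hydrogen member is `N/[CH:2]=[CH:4]\C[C:3](=O)[OH:1]` and the hydroxy member is `N/[CH:2]=[CH:4]\C[C:3](=O)[O:1]O`. In each, an amino group sits on C2, C2 is doubly bonded to C4, and a methylene group links C4 to the carbonyl carbon C3, which carries O1. The one change sits directly on O1: a hydrogen in one case, a hydroxy group in the other. O1 is itself a reacting atom. The C3-C4 bond forms and gives a three-membered ring ketone. The C3-O1 bond breaks. The C2-O1 bond forms. At the saddle point the reacting atoms make a ring of four.

What would we say from the structures alone? The forecaster reasoned that a second oxygen on O1 would weaken the acyl-oxygen bond and leave the starting material less stabilised. It reasoned that poorer donation from O1 would leave C3 more open to attack by C4. The forecaster thought that the neighbouring lone pairs should also make O1 a better nucleophile toward C2. It therefore expected the hydroxy member to have the lower barrier, by a moderate margin.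

Before any energy goes on the board: the level is ωB97M-V/def2-TZVP//B3LYP-D3(BJ)/def2-SVP in the gas phase and the energies are given in electronic energy, unless something else is named; a barrier is counted from the minimum at the reactant end of the path. As to which member comes out below, the blind forecast that the hydroxy member would have the lower barrier holds: the barrier in electronic energy above the minimum at the reactant end of the path at ωB97M-V/def2-TZVP//B3LYP-D3(BJ)/def2-SVP in the gas phase for the hydrogen member, 82.0 kcal/mol, is higher than that for the hydroxy member, 65.9 kcal/mol. On the size of the gap, the blind forecast of 4.0 kcal/mol for the gap by which the hydroxy member would lie below the other, both barriers taken in electronic energy above the minimum at the reactant end of the path at ωB97M-V/def2-TZVP//B3LYP-D3(BJ)/def2-SVP in the gas phase, came out 12.1 kcal/mol too small. Written as one difference, the barrier in electronic energy above the minimum at the reactant end of the path at ωB97M-V/def2-TZVP//B3LYP-D3(BJ)/def2-SVP in the gas phase of the hydroxy member lies 16.1 kcal/mol below that of the hydrogen member.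

Now we look at the two saddle points, bond by bond, and for that charges are IAO charges and bond orders are Wiberg bond orders in the IAO basis, at B3LYP-D3(BJ)/def2-SVP. The varied group stands on O1. We ask about the bond that O1 gives up, and the optimised structures say that C3-O1 at the transition state of the hydroxy member, 1.80 Å, is longer than that bond at the transition state of the hydrogen member, 1.69 Å. For the bond that O1 takes on, C2-O1 at the transition state of the hydroxy member, 2.02 Å, is longer than that bond at the transition state of the hydrogen member, 1.94 Å. On O1 itself, the charge on O1 at the transition state of the hydrogen member, -0.56 e, is more negative than that at the transition state of the hydroxy member, -0.32 e. For the rest of the four-membered ring, the two members are about the same in the C3-C4 distance, the charge on C3, the charge on C2 and the charge on C4, all at the transition state.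

Within each member we ask how the bonds stand relative to one another. In the calculation, at the transition state of the hydrogen member, C3-C4 is further along than C3-O1, and at the transition state of the hydrogen member, C3-C4 is further along than C2-O1. Likewise at the transition state of the hydroxy member, C3-C4 is further along than C3-O1, and C3-O1 is further along than C2-O1 at the transition state of the hydroxy member. Along the path, the transition state is central in both members. At the far end of the step, the reaction energy in electronic energy between the minima at the two ends of the path at ωB97M-V/def2-TZVP//B3LYP-D3(BJ)/def2-SVP in the gas phase for the hydroxy member, 32.6 kcal/mol, is lower than that for the hydrogen member, 44.0 kcal/mol.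

Which distance at the transition state goes with the barrier in this pair?

In this pair the lower barrier in electronic energy above the minimum at the reactant end of the path at ωB97M-V/def2-TZVP//B3LYP-D3(BJ)/def2-SVP in the gas phase goes with the longer C3-O1 distance at the transition state.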